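`C[C:3]1=[C:1](C(F)(F)F)[CH2:9][S:2](=O)(=O)[CH2:5]1`

A trifluoromethyl group sits on C1 and a methyl group on C3, the two carbons of the ring double bond, and the methylene carbons C9 and C5 link these two to the sulfur S2, which carries two oxygens: `C[C:3]1=[C:1](C(F)(F)F)[CH2:9][S:2](=O)(=O)[CH2:5]1>>C[C:3]([C:1](C(F)(F)F)=[CH2:9])=[CH2:5].O=[S:2]=O`. As drawn, from left to right, this step is a cheletropic loss of sulfur dioxide from a 3-sulfolene to a diene. The left side is one molecule, a ring of five atoms, four carbons and one sulfur. The right side is two molecules. One is sulfur dioxide, S2 with its two oxygens and no carbon partner. The other is the diene, an open chain of four carbons in the order C5, C3, C1, C9, with a methylene group at each end. Two bonds break, C9-S2 and C5-S2, and both of them end at S2. In C9-S2 the carbon is attached to C1 with its trifluoromethyl group; in C5-S2 the carbon is attached to C3 with its methyl group. No bond forms between atoms that were apart in the ring. Among the carbons, C9-C1 rises to a double bond and C3-C5 rises to a double bond, while C1-C3 drops to a single bond. One set of geometries, optimised at B3LYP-D3(BJ)/def2-SVP, serves both levels; each reaction energy is taken between the separate, relaxed molecules of the two sides; the energies are electronic, in the gas phase. At B3LYP-D3(BJ)/def2-SVP this step's reaction energy is 8.0 kcal/mol; at ωB97M-V/def2-TZVP it is 17.4 kcal/mol: a shift of +9.4 kcal/mol. Among the 493 steps counted for this class, the shift has its median at +8.8 kcal/mol; +7.6 kcal/mol to +10.1 kcal/mol holds eight of ten; this step, one of those counted, lies inside that span. On a further step of the class, the estimate of the reaction energy at ωB97M-V/def2-TZVP is the value at B3LYP-D3(BJ)/def2-SVP plus 8.8 kcal/mol, allowing 1.3 kcal/mol, as far as that span reaches from the median; the margin is on the shift between the two levels alone, not on how accurate either level is. This step by the rule: 8.0 kcal/mol plus 8.8 kcal/mol comes to 16.8 kcal/mol, where ωB97M-V/def2-TZVP gives 17.4 kcal/mol; the two values lie 0.6 kcal/mol apart, inside the margin.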